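In `CC(=O)/[CH:7]=[CH:6]/[CH2:2][N:1]=[N+:3]=[N-:9]>>CC(=O)[C@@H:7]([CH:6]=[CH2:2])[N:9]=[N+:3]=[N-:1]`, the bond N9-C7 has to be made and the bond N1-C2 has to be broken. As drawn, from left to right, this step is a [3,3]-sigmatropic shift of an allylic azide (Winstein rearrangement). In the reactant, the chain of three nitrogens N1, N3 and N9 is attached through N1 to the methylene carbon C2. C2 is bonded to C6, C6 carries a double bond to C7, and C7 bears the carbonyl group. The terminal nitrogen N9 becomes bonded to C7, and N1 ends up as the terminal nitrogen of the azide in the product. In the same step, C2-C6 rises to a double bond and C6-C7 drops to a single bond. The saddle point is s-cis: the oxygen of the carbonyl group on C7 lies on the same side of its bond to C7 as the double bond C6-C7. This saddle point and the minima on both sides were optimised at B3LYP-D3(BJ)/def2-SVP, and every other level here is a single point on those geometries. How high is the barrier at the level of the optimisation? What does each other level give for this one saddle point, and by how much does each number differ from the first?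

What follows is electronic energy at B3LYP-D3(BJ)/def2-SVP in the gas phase wherever nothing else is named, with each barrier counted from the reactant at its lowest located minimum. The step faces a barrier of 26.0 kcal/mol in electronic energy above the reactant at its lowest located minimum at B3LYP-D3(BJ)/def2-SVP in the gas phase. On the same geometries, a second basis set gives a barrier of 22.8 kcal/mol in electronic energy above the reactant at its lowest located minimum at B3LYP-D3(BJ)/6-31G(d)//B3LYP-D3(BJ)/def2-SVP in the gas phase. A second functional with a third basis set yields a barrier of 28.6 kcal/mol in electronic energy above the reactant at its lowest located minimum at M06-2X/6-311+G(d,p)//B3LYP-D3(BJ)/def2-SVP in the gas phase. A third functional with that same basis set arrives at a barrier of 30.1 kcal/mol in electronic energy above the reactant at its lowest located minimum at ωB97X-D/6-311+G(d,p)//B3LYP-D3(BJ)/def2-SVP in the gas phase. This third functional with the basis set of the optimisation has a barrier of 32.7 kcal/mol in electronic energy above the reactant at its lowest located minimum at ωB97X-D/def2-SVP//B3LYP-D3(BJ)/def2-SVP in the gas phase.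

Now the two ends of the step, the reactant `CC(=O)/C=C/CN=[N+]=[N-]` and the product `C=C[C@@H](N=[N+]=[N-])C(C)=O`, each taken alone. How far apart do they lie? The level of the optimisation gives a reaction energy in electronic energy between the separate, relaxed molecules of the two sides at B3LYP-D3(BJ)/def2-SVP in the gas phase that comes to 4.2 kcal/mol. The single points, in the same sequence as the barriers, begin with a reaction energy in electronic energy between the separate, relaxed molecules of the two sides at B3LYP-D3(BJ)/6-31G(d)//B3LYP-D3(BJ)/def2-SVP in the gas phase that comes to 4.5 kcal/mol. Next stands a reaction energy in electronic energy between the separate, relaxed molecules of the two sides at M06-2X/6-311+G(d,p)//B3LYP-D3(BJ)/def2-SVP in the gas phase that comes to 2.3 kcal/mol. Then comes a reaction energy in electronic energy between the separate, relaxed molecules of the two sides at ωB97X-D/6-311+G(d,p)//B3LYP-D3(BJ)/def2-SVP in the gas phase that comes to 3.3 kcal/mol. The sequence closes with a reaction energy in electronic energy between the separate, relaxed molecules of the two sides at ωB97X-D/def2-SVP//B3LYP-D3(BJ)/def2-SVP in the gas phase that comes to 3.9 kcal/mol.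

The barriers can now be set against the level of the optimisation, one single point at a time. For the second basis set, going from B3LYP-D3(BJ)/def2-SVP to B3LYP-D3(BJ)/6-31G(d)//B3LYP-D3(BJ)/def2-SVP, in electronic energy in the gas phase, lowers the barrier, counted from the reactant at its lowest located minimum, by 3.2 kcal/mol. For the second functional, going from B3LYP-D3(BJ)/def2-SVP to M06-2X/6-311+G(d,p)//B3LYP-D3(BJ)/def2-SVP, in electronic energy in the gas phase, raises the barrier, counted from the reactant at its lowest located minimum, by 2.6 kcal/mol. For the third functional with the same basis set, going from B3LYP-D3(BJ)/def2-SVP to ωB97X-D/6-311+G(d,p)//B3LYP-D3(BJ)/def2-SVP, in electronic energy in the gas phase, raises the barrier, counted from the reactant at its lowest located minimum, by 4.1 kcal/mol. Finally, going from B3LYP-D3(BJ)/def2-SVP to ωB97X-D/def2-SVP//B3LYP-D3(BJ)/def2-SVP, in electronic energy in the gas phase, raises the barrier, counted from the reactant at its lowest located minimum, by 6.7 kcal/mol.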